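Which groups sit at the reacting atoms in `COC[NH2+:4][BH3-:1].C[C@@H](Br)[CH:9]=[O:5]>>COC[NH:4][BH2:1].C[C@@H](Br)[CH2:9][OH:5]`? N4 carries a methoxymethyl group and H4, and it is bonded to B1, which carries H1. C9 is an aldehyde carbon bonded to O5, and the carbon next to it holds a bromine and a methyl group.

The step drawn here, read from left to right, is a transfer of two hydrogens from an amine borane to a carbonyl group.

Which bonds change? As drawn, H1-C9 and H4-O5 form, while B1-H1 and H4-N4 break. C9-O5 drops to a single bond.

What would one look for in these structures? One would expect the boron-bound hydrogen to go to the electrophilic carbon and the nitrogen-bound hydrogen to go to the basic oxygen. The forecaster reasoned that a cyclic transfer would avoid charged intermediates. The forecaster reasoned that the bromine would make C9 easier to attack. It reasoned that the methyl group would oppose this slightly. The forecaster judged that the methoxymethyl group would ease the proton transfer and slightly reduce the hydridic character at boron. It judged that these effects would roughly cancel. The forecaster argued that the nitrogen lone pair of the product would donate into the empty boron orbital. It expected this gain and the conversion of the carbonyl double bond to make the step downhill.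

How high is the climb? Energies are given in electronic energy at ωB97M-V/def2-TZVP//B3LYP-D3(BJ)/def2-SVP in the gas phase and a barrier is counted from the separated molecules, unless something else is named. The saddle point poses a 4.2 kcal/mol barrier at ωB97M-V/def2-TZVP//B3LYP-D3(BJ)/def2-SVP in the gas phase, in electronic energy, above the separated molecules. The blind forecast of 24.0 kcal/mol for the barrier in electronic energy above the separated molecules at ωB97M-V/def2-TZVP//B3LYP-D3(BJ)/def2-SVP in the gas phase proved 19.8 kcal/mol too high.

What does the kind of energy do to that figure? Zero-point energy gives a 3.9 kcal/mol barrier at ωB97M-V/def2-TZVP//B3LYP-D3(BJ)/def2-SVP in the gas phase, in electronic energy with zero-point energy, above the separated molecules. Enthalpy brings a 3.0 kcal/mol barrier at ωB97M-V/def2-TZVP//B3LYP-D3(BJ)/def2-SVP in the gas phase, in enthalpy, above the separated molecules. Free energy yields a 17.1 kcal/mol barrier at ωB97M-V/def2-TZVP//B3LYP-D3(BJ)/def2-SVP in the gas phase, in free energy (harmonic, 1 atm), above the separated molecules. The treatment of low modes after Grimme places each vibration's entropy between that of a harmonic oscillator and that of a free rotor, the softer the vibration the closer to the rotor, while zero-point energy and enthalpy stay harmonic. That treatment gives a 17.8 kcal/mol barrier at ωB97M-V/def2-TZVP//B3LYP-D3(BJ)/def2-SVP in the gas phase, in free energy (low modes after Grimme, 1 atm), above the separated molecules. The standard state is the next choice, with a 15.2 kcal/mol barrier at ωB97M-V/def2-TZVP//B3LYP-D3(BJ)/def2-SVP in the gas phase, in free energy (harmonic, 1 M), above the separated molecules and a 15.9 kcal/mol barrier at ωB97M-V/def2-TZVP//B3LYP-D3(BJ)/def2-SVP in the gas phase, in free energy (low modes after Grimme, 1 M), above the separated molecules.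

From where is the barrier counted? The two partners can also start from the complex that they form. From that zero the calculation finds a 9.9 kcal/mol barrier at ωB97M-V/def2-TZVP//B3LYP-D3(BJ)/def2-SVP in the gas phase, in electronic energy, above the complex of the two partners. Enthalpy there brings a 7.3 kcal/mol barrier at ωB97M-V/def2-TZVP//B3LYP-D3(BJ)/def2-SVP in the gas phase, in enthalpy, above the complex of the two partners. Free energy there yields a 10.7 kcal/mol barrier at ωB97M-V/def2-TZVP//B3LYP-D3(BJ)/def2-SVP in the gas phase, in free energy (harmonic, 1 atm), above the complex of the two partners. Counted from the complex of the two partners the barrier in electronic energy at B3LYP-D3(BJ)/def2-SVP in the gas phase is 8.1 kcal/mol higher than counted from the separated molecules. The depth of the complex is no sharp number here: in a double-zeta basis close partners borrow each other's basis functions, and that lowers both the complex and the transition state by a few kcal/mol against the separated molecules.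

Where does the step lead? The blind forecast of -23.0 kcal/mol for the reaction energy in electronic energy between the separate, relaxed molecules of the two sides at ωB97M-V/def2-TZVP//B3LYP-D3(BJ)/def2-SVP in the gas phase proved 3.1 kcal/mol too high. The step has a reaction energy of -26.1 kcal/mol at ωB97M-V/def2-TZVP//B3LYP-D3(BJ)/def2-SVP in the gas phase, in electronic energy, between the separate, relaxed molecules of the two sides. The path has a reaction energy of -24.3 kcal/mol at ωB97M-V/def2-TZVP//B3LYP-D3(BJ)/def2-SVP in the gas phase, in electronic energy, between the minima at the two ends of the path. The path also has a reaction energy of -23.4 kcal/mol at B3LYP-D3(BJ)/def2-SVP in the gas phase, in electronic energy, between the minima at the two ends of the path.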